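Take the bonds that have to be made and broken in `C[C:3](CCC#N)=[O+:5][BH3-:4]>>C[C@@H:3](CCC#N)[O:5][BH2:4]`: H4-C3 forms and B4-H4 breaks. As drawn, from left to right, this step is a hydride shift from boron to carbon in the Lewis adduct of a borane and a carbonyl compound. What do you see in the reactant? O5 is joined to C3 by a double bond and carries a formal positive charge, and B4, bound to O5, carries a formal negative charge and three hydrogens, H4 among them. What sits at C3? A methyl group and a chain of two methylene carbons that ends in the cyano group. Now the product: H4 has passed from B4 to C3, C3-O5 drops to a single bond, and neither O5 nor B4 carries a formal charge. B4 now has two hydrogens, and O5 links it to C3. You now have four different substituents on C3, and the product is drawn as one stereoisomer. Every barrier is taken from the reactant at its lowest located minimum; the structures are the gas-phase ones throughout, and a solvent model is laid on them in single-point calculations; the level is B3LYP-D3(BJ)/def2-SVP throughout, and the kind of energy is electronic. For this step the calculation gives a barrier of 15.6 kcal/mol in the gas phase and of 19.2 kcal/mol in a conductor-like polarizable continuum model of acetonitrile: a change of +3.6 kcal/mol. In the class as counted, 257 steps, the same change of medium shifts the barrier by +2.8 kcal/mol in the median, and by +2.0 kcal/mol to +3.4 kcal/mol in eight of ten; this step belongs to those counted and lies above that span. When a further step of the class is taken up, add 2.8 kcal/mol to its barrier in the gas phase to estimate the one in the conductor-like model of acetonitrile; the margin on that is 0.8 kcal/mol, the farthest that the span runs from its median; such a margin leaves the continuum model's own error aside. On the present step 15.6 kcal/mol plus 2.8 kcal/mol comes out at 18.4 kcal/mol; in the conductor-like model of acetonitrile the calculation finds 19.2 kcal/mol; the gap, 0.8 kcal/mol, lies inside the margin; without the 2.8 kcal/mol of the rule the gap is 3.6 kcal/mol; the margin goes by the span's longer side, so a step past the end that lies nearer the median may still be inside it.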